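Start with what the drawing commits to. In `[CH2:4]=[C:9](Cl)/[CH:5]=[C:8](\[CH3:2])C(F)(F)F`, C8 carries the trifluoromethyl group and the methyl carbon C2, C9 carries the chlorine and the methylene end C4, and C5 stands between C8 and C9. The step as drawn is `FC(F)(F)/[C:8](=[CH:5]/[C:9](Cl)=[CH2:4])[CH3:2]>>FC(F)(F)[C:8](/[CH:5]=[C:9](/Cl)[CH3:4])=[CH2:2]`. Read the two sides against each other. H2 sits on C2 on the left and on C4 on the right, so H2-C2 breaks and H2-C4 forms. Between these two ends the drawing moves the double bonds: C2-C8 rises to a double bond, C8-C5 drops to a single bond, C5-C9 rises to a double bond and C9-C4 drops to a single bond. The trifluoromethyl group stays on C8 and the chlorine stays on C9. The step drawn here, read from left to right, is a [1,5]-sigmatropic hydrogen shift.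

What could be claimed from the structures alone? The forecaster reasoned that the alkene substitution on the left would nearly cancel that on the right. The transition state should then be central and nearly symmetric in its two partial bonds. The forecaster reasoned that these two partial bonds would develop together in one event. A single saddle with no intermediate should then carry the path in one stage. The forecaster expected a slow shift because H2 would have to be half-bonded to two carbons across a long reach.

All of that is still talk, and each claim needs testing against the atoms. The setting, unless another is named: electronic energy, B3LYP-D3(BJ)/def2-SVP, the gas phase, with a barrier measured from the minimum at the reactant end of the path. The bond orders are of Wiberg's kind, in the IAO basis.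

What separates H2 from C4 at the opening of the stretch? 5% of the way along the stretch of the path in which the bonds change, the electronic energy at B3LYP-D3(BJ)/def2-SVP in the gas phase lies 15.4 kcal/mol above the minimum at the reactant end of the path; H2-C4 measures 2.01 Å (bond order 0.05), H2-C2 measures 1.11 Å (0.89).

Where does the transition state lie? 50% of the stretch of the path in which the bonds change lies before the transition state. The blind forecast that the transition state would be central holds: judged by how far the bond changes have come at the transition state, 51% on average (under 40% early, over 60% late), the transition state is central; the per cent of the stretch says where it lies on the way, which is another measure.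

Do H2-C4 and H2-C2 really move in step, or does one wait for the other? H2-C4 has made half of its change by 50% of the stretch of the path in which the bonds change, and H2-C2 has made half of its change by 49% of that stretch. On the sequence of the two bonds, the blind forecast that the two bonds would change together along the path is left without a verdict here.

How high is the saddle point? The calculation offers a barrier that comes to 38.7 kcal/mol in electronic energy above the minimum at the reactant end of the path at ωB97M-V/def2-TZVP//B3LYP-D3(BJ)/def2-SVP in the gas phase. Beside it stands a barrier that comes to 34.4 kcal/mol in electronic energy above the minimum at the reactant end of the path at B3LYP-D3(BJ)/def2-SVP in the gas phase. The blind forecast of 37.0 kcal/mol for the barrier in electronic energy above the minimum at the reactant end of the path at B3LYP-D3(BJ)/def2-SVP in the gas phase was 2.6 kcal/mol too high.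

What remains of H2-C2 past the saddle point, and how firmly does H2 sit on C4 there? 74% of the way along the stretch of the path in which the bonds change, the electronic energy at B3LYP-D3(BJ)/def2-SVP in the gas phase lies 24.2 kcal/mol above the minimum at the reactant end of the path; H2-C4 measures 1.14 Å (bond order 0.81), H2-C2 measures 1.80 Å (0.12). At 74% of that stretch the path is not yet at its end: the energy there lies 24.2 kcal/mol above the minimum at the product end of the path. Next comes a 0.0 kcal/mol reaction energy in electronic energy between the minima at the two ends of the path at B3LYP-D3(BJ)/def2-SVP in the gas phase.

How many stages does the whole path run in? The blind forecast that the path would run in one stage holds: the path runs in one stage.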